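Which groups sit on and next to the reacting atoms in `C[C:2]#[N+:9][N-:5][C:1](c1cccc(F)c1)=[C:4](C)[CH3:3]>>C/[CH:2]=[N:9]/[N:5]=[C:1](/c1cccc(F)c1)[C:4](C)=[CH2:3]`? C2 bears a methyl group, and C3 is itself a methyl carbon, attached to C4. C4 carries a second methyl group and is joined to C1. C1 bears a phenyl ring with fluorine meta to the point of attachment, and it is also bonded to N5. N9 stands between N5 and C2.

The step drawn here, read from left to right, is a [1,6] shift of hydrogen from a methyl group, cis to the dipole on the far carbon of the vinyl group, to the nitrile carbon of an N-vinyl nitrile imine, giving an azine.

This shift is one of two rival steps of this nitrile imine, and this calculation does not show it to beat the other, ring closure to a 4H-pyrazole.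

What is the molecule on the left? It is the N-vinyl nitrile imine, neutral overall, with a formal positive charge on N9 and a formal negative charge on N5. Its vinyl group is made up of C1 and C4, and C1 is the carbon attached to N5. C3 has three hydrogens, H3 among them, and C2 has none.

What is the molecule on the right? It is the azine, and it carries no formal charges. C2 bears the former H3 beside its methyl group. C3 is now a methylene end with two hydrogens, attached to C4, which still has its other methyl group.

Which bonds are new, and which are gone? H3-C2 is the new bond and H3-C3 is lost, as H3 passes from C3 to C2. C3-C4 rises to a double bond, C4-C1 drops to a single bond, and C1-N5 rises to a double bond. N9-C2 is drawn as a triple bond on the left and as a double bond on the right.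

By reaction energy is meant the difference between the reactant and the product, each at its lowest located minimum; one set of geometries, optimised at B3LYP-D3(BJ)/def2-SVP, serves both levels; the comparison is of electronic energies in the gas phase.

This step's reaction energy is -21.0 kcal/mol at B3LYP-D3(BJ)/def2-SVP and -27.3 kcal/mol at ωB97M-V/def2-TZVP: the reaction energy shifts by -6.3 kcal/mol.

In this class, with 99 steps counted, the median shift is -7.2 kcal/mol and eight of ten fall between -8.6 kcal/mol and -5.9 kcal/mol; this step is among those counted and lies inside that span.

Given a further step of the class, the reaction energy at ωB97M-V/def2-TZVP is estimated as the one at B3LYP-D3(BJ)/def2-SVP less 7.2 kcal/mol, usually to within 1.4 kcal/mol, as far as that span reaches from the median; such a margin covers the move from one level to the other and says nothing of the error left at the second.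

Worked on this step, -21.0 kcal/mol less 7.2 kcal/mol makes -28.2 kcal/mol; the calculation at ωB97M-V/def2-TZVP has -27.3 kcal/mol; the difference, 0.9 kcal/mol, is inside the margin; without the median shift the two values lie 6.3 kcal/mol apart.

How often such an estimate holds was counted on some computed cases of the class; for further cases it may hold less often.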